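`C[C@:5]1(c2ccccc2)[CH2:9][CH:2]=[N:8]1`

What happens to the ring opening when the phenyl group on C5 is swapped for a methoxy group?

Let us begin with the bonds, in the phenyl member, `C[C@:5]1(c2ccccc2)[CH2:9][CH:2]=[N:8]1>>C/[C:5](c1ccccc1)=[N:8]/[CH:2]=[CH2:9]`. The bond that breaks is C9-C5. Around it, the neighbouring bonds change as well: C9-C2 rises to a double bond, N8-C5 rises to a double bond, and C2-N8 drops to a single bond. Read around the ring to see this: C5 is joined to C9, C9 to C2, C2 to N8, and N8 back to C5. The reactant is a four-membered ring, and the product is an open chain.

Now the methoxy member, `CO[C@@:5]1(C)[CH2:9][CH:2]=[N:8]1>>CO/[C:5](C)=[N:8]\[CH:2]=[CH2:9]`. The same atoms carry the same bond changes, and C5 keeps its methyl group. What differs is the second group on C5: a phenyl group attached through a ring carbon, or a methoxy group attached through its oxygen. The change sits directly on C5, an atom that loses a bond in this step.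

Three questions are open. How high is the barrier in each member? What charge sits on C5 and on C9, the two ends of the breaking bond, at each transition state? Where does each step end?

Take the barrier now. Energies are given in electronic energy at ωB97M-V/def2-TZVP//B3LYP-D3(BJ)/def2-SVP in the gas phase, unless something else is named, and a barrier is counted from the reactant at its lowest located minimum. In the calculation, going from the phenyl member to the methoxy member lowers the barrier in electronic energy above the reactant at its lowest located minimum at ωB97M-V/def2-TZVP//B3LYP-D3(BJ)/def2-SVP in the gas phase by 2.4 kcal/mol, from 37.4 kcal/mol to 35.0 kcal/mol.

Next, the saddle points. By bond order is meant the Wiberg bond order in the IAO basis, by charge the IAO charge, at B3LYP-D3(BJ)/def2-SVP. As for where each one stands on its path, the transition state is central in both members.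

Now to the breaking bond, one end at a time. C5 carries the swapped group. The end to ask about next is C5. In the computed structures, the charge on C5 at the transition state of the phenyl member, 0.20 e, is more negative than that at the transition state of the methoxy member, 0.39 e.

Then the other end of the bond: what charge does C9 hold, the methylene carbon that stays attached to C2? At that atom, the charge on C9 at the transition state of the phenyl member, -0.37 e, is more positive than that at the transition state of the methoxy member, -0.46 e.

Where does each step end, once the chain is open? The calculation has it that the reaction energy in electronic energy between the separate, relaxed molecules of the two sides at ωB97M-V/def2-TZVP//B3LYP-D3(BJ)/def2-SVP in the gas phase for the phenyl member, -4.6 kcal/mol, is higher than that for the methoxy member, -10.1 kcal/mol.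

Does the charge on C9 at the transition state go along with the barrier in this pair?

In this pair the lower barrier in electronic energy above the reactant at its lowest located minimum at ωB97M-V/def2-TZVP//B3LYP-D3(BJ)/def2-SVP in the gas phase goes with the more negative charge on C9 at the transition state.

A second pair of barriers stands beside these. From the same structures, the barrier in electronic energy above the reactant at its lowest located minimum at B3LYP-D3(BJ)/def2-SVP in the gas phase for the phenyl member, 32.9 kcal/mol, is higher than that for the methoxy member, 30.7 kcal/mol.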